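As drawn, `CC(=O)[N-:7][N+:8](C)=[CH2:6]` carries an acetyl group on N7 and a methyl group on N8, and C6 is its methylene end. It adds across the terminal alkyne `C#CCc1ncco1` in the step `CC(=O)[N-:7][N+:8](C)=[CH2:6].c1coc(C[C:3]#[CH:2])n1>>CC(=O)[N:7]1[N:8](C)[CH2:6][C:3](Cc2ncco2)=[CH:2]1`. Two bonds form, C6-C3 and N7-C2, while C6-N8 drops to a single bond and C2-C3 drops from a triple to a double bond. The second member keeps all of this and replaces the oxazol-2-yl group with a methoxycarbonyloxy group, giving the alkyne `[CH:2]#[C:3]COC(=O)OC`. In both alkynes the varied group stands on the methylene carbon bonded to C3, one atom removed from a reacting carbon.

The forecaster reasoned that this saturated carbon would insulate the triple bond from either group. It reasoned that the oxazole ring would withdraw electrons inductively somewhat less strongly than the oxygen of the methoxycarbonyloxy group. The forecaster expected the acetyl group to leave the dipole electron-poor and the alkyne to donate into it. A more withdrawing group should then raise the barrier very slightly. The forecaster concluded that the two barriers would come out about the same, with the oxazol-2-yl member marginally lower if anything.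

Unless something else is named, barriers are counted from the separated molecules and given in electronic energy, in the gas phase, at ωB97M-V/def2-TZVP//B3LYP-D3(BJ)/def2-SVP. The blind forecast that the two barriers would come out about the same does not hold: the barrier in electronic energy above the separated molecules at ωB97M-V/def2-TZVP//B3LYP-D3(BJ)/def2-SVP in the gas phase for the oxazol-2-yl member, 11.1 kcal/mol, is higher than that for the methoxycarbonyloxy member, 9.6 kcal/mol. As to the size of the gap, the blind forecast of 0.6 kcal/mol for the gap between the two barriers in electronic energy above the separated molecules at ωB97M-V/def2-TZVP//B3LYP-D3(BJ)/def2-SVP in the gas phase came out 0.9 kcal/mol too small. In the calculation, the barrier in electronic energy above the separated molecules at ωB97M-V/def2-TZVP//B3LYP-D3(BJ)/def2-SVP in the gas phase of the oxazol-2-yl member lies 1.5 kcal/mol above that of the methoxycarbonyloxy member.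

The saddle points come next, and by bond order is meant the Wiberg bond order in the IAO basis, by charge the IAO charge, at B3LYP-D3(BJ)/def2-SVP. For the pair, the transition state is early in both members. The methylene carbon that carries the varied group is bonded to C3. At that atom, the charge on C3 at the transition state of the methoxycarbonyloxy member, -0.12 e, is more negative than that at the transition state of the oxazol-2-yl member, -0.09 e. Turning to the two forming bonds, N7-C2 and C6-C3 are about equally far along at the transition state of the methoxycarbonyloxy member. Across the pair, the synchronicity at the transition state of the oxazol-2-yl member, 0.90, is smaller than that at the transition state of the methoxycarbonyloxy member, 0.97. Beyond these, the two members are about the same in the mean share of their change in bond order that the two forming bonds have made, the charge on C6, the charge on N7 and the charge on C2, all at the transition state.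

Where the step ends, the reaction energy in electronic energy between the separate, relaxed molecules of the two sides at ωB97M-V/def2-TZVP//B3LYP-D3(BJ)/def2-SVP in the gas phase for the oxazol-2-yl member, -65.2 kcal/mol, is higher than that for the methoxycarbonyloxy member, -66.8 kcal/mol. With the energies taken at the geometry's own level, the barrier in electronic energy above the separated molecules at B3LYP-D3(BJ)/def2-SVP in the gas phase for the methoxycarbonyloxy member, 3.5 kcal/mol, is lower than that for the oxazol-2-yl member, 5.3 kcal/mol.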